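`O=c1o[cH:4][cH:7][cH:3][c:9]1C(F)(F)F.O=[N+]([O-])c1ccc([C:5]#[CH:6])cc1>>O=C1O[C@H:4]2[CH:7]=[CH:3][C@:9]1(C(F)(F)F)[C:5](c1ccc([N+](=O)[O-])cc1)=[CH:6]2`

`O=c1o[cH:4][cH:7][cH:3][c:9]1C(F)(F)F.[CH:5]#[CH:6]>>O=C1O[C@H:4]2[CH:7]=[CH:3][C@:9]1(C(F)(F)F)[CH:5]=[CH:6]2`

Each of the two reactions drawn here, read from left to right, is a Diels-Alder reaction of a 2-pyrone with an alkyne.

What stays the same in both: the pyrone. It is a six-membered lactone ring. Going round it, the ring oxygen is bonded to C4, then come C7, C3 and C9, and the carbonyl carbon closes the ring back to the oxygen. C9 carries the trifluoromethyl group, and the double bonds are drawn at C9-C3 and C7-C4. The partner in each reaction is an alkyne, with its triple bond at C5-C6.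

The bond changes are the same for both members. C9-C5 forms and C4-C6 forms; no bond breaks as drawn. C9-C3 drops to a single bond, C7-C4 drops to a single bond, C3-C7 rises to a double bond, and C5-C6 goes from triple to double.

The one group that differs is on C5, an atom that gains a bond. In the hydrogen member C5 carries a hydrogen. In the 4-nitrophenyl member C5 carries the benzene ring, with the nitro group para to the attachment point. C6 has a hydrogen in both.

Each product is a bridged bicycle with bridgeheads C4 and C9. Three two-atom bridges link them: C7 and C3, joined by a double bond; C6 and C5, also joined by a double bond; and the ring oxygen with the carbonyl carbon, which keeps the lactone. The group from C5 stays on C5, right next to bridgehead C9.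

No structure is optimised anew for either level: the geometries are those of B3LYP-D3(BJ)/def2-SVP; a barrier means, for both members, the height above the separated molecules; a gap is called only where it is larger than 1.0 kcal/mol; all barriers here are electronic energies in the gas phase.

The 4-nitrophenyl member comes to a barrier of 26.5 kcal/mol at B3LYP/def2-SVP, the hydrogen member to one of 25.2 kcal/mol: the two lie 1.3 kcal/mol apart, and the hydrogen member has the lower barrier.

For the 4-nitrophenyl member the barrier at B3LYP-D3(BJ)/def2-SVP is 15.3 kcal/mol, for the hydrogen member it is 17.9 kcal/mol: the 4-nitrophenyl member has the lower barrier, by 2.6 kcal/mol.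

From B3LYP/def2-SVP to B3LYP-D3(BJ)/def2-SVP the 4-nitrophenyl member's barrier moves by -11.2 kcal/mol and the hydrogen member's by -7.3 kcal/mol; with its sign, as the hydrogen member's barrier less the 4-nitrophenyl member's, the gap reads -1.3 kcal/mol and then +2.6 kcal/mol: a move of 3.9 kcal/mol.

Taking the counted pairs of the class together, 533 pairs of 315 reactions, a barrier's move has a median size of 9.3 kcal/mol, a gap's move one of 0.9 kcal/mol, and eight of ten gaps move by no more than 2.0 kcal/mol; of the 329 pairs whose gap is called at B3LYP/def2-SVP, the order at B3LYP-D3(BJ)/def2-SVP is the same in 238, the reverse in 6 and too close to call in 85; this pair is one of those counted.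

With a further pair of the class in view, carry the gap over from B3LYP/def2-SVP to B3LYP-D3(BJ)/def2-SVP unchanged and allow 2.0 kcal/mol, which covers eight cases of ten; a single barrier is another matter: its median move, 9.3 kcal/mol, is at least twice the gap's, 0.9 kcal/mol; none of these numbers says how accurate either level is.

Here the gap moves by 3.9 kcal/mol, which is beyond the allowance of 2.0 kcal/mol; the pair's order turns: the hydrogen member has the lower barrier at B3LYP/def2-SVP, the 4-nitrophenyl member at B3LYP-D3(BJ)/def2-SVP.

How often such an estimate holds was counted on some computed cases of the class; for further cases it may hold less often.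

On the same geometries the more reliable ωB97M-V/def2-TZVP gives barriers of 23.6 kcal/mol for the 4-nitrophenyl member and 22.2 kcal/mol for the hydrogen member. By those values the hydrogen member has the lower barrier, the reverse of the order found above.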